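Two bonds change in `n1n(c(-c2ccc(cc2)C(F)(F)F)c(c1)-c1nc(C)n2[n:7]cnc(N3CC[C@H](N)C3)c21)C.[Br:4][CH2:3]C=C>>n1cc(c(-c2ccc(cc2)C(F)(F)F)n1C)-c1c2c(nc[n+:7]([CH2:3]C=C)n2c(n1)C)N1C[C@H](CC1)N.[Br-:4]`: N7-C3 forms and C3-Br4 breaks. As drawn, the step is a halide displacement at carbon by a pyridine-type nitrogen. In the substrate, N7 belongs to the six-membered ring of a fused bicycle, where it is bonded to a ring carbon bearing hydrogen and to the ring-fusion nitrogen. N7 carries no substituent. The fused five-membered ring has a methyl group on the carbon next to the ring-fusion nitrogen. The substrate also holds a primary amine on its pyrrolidine ring, and the drawn product keeps that amine unchanged. In the allyl bromide, C3 is a methylene carbon that bears Br4 and the vinyl group. In the product, N7 bears the allyl group and a formal positive charge, and Br4 stands apart as bromide.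

What do the two bonds look like in each picture? The allyl bromide has C3-Br4 measuring 1.96 Å at the reactant end, and the product has N7-C3 of length 1.47 Å at the product end of the path. The saddle point shows lengths of 1.86 Å for N7-C3 and 2.63 Å for C3-Br4 at the saddle point, with an angle N7-C3-Br4 of 171° at the transition state. How far has each bond changed in that structure? Here, GFN2-xTB gave both the charges and the Wiberg bond orders. The transition state has N7-C3 with a bond order of 0.45 in the transition structure and C3-Br4 with a bond order of 0.36. Which partner gives up charge, and which receives it? In the calculation, the substrate has given up charge at the transition state, and the allyl bromide has taken up charge at the saddle point.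

How high is the barrier for this displacement? The origin of both energies and geometries is OrbMol v2, a neural network potential. For the energy, barriers count from the partners' complex, as gas-phase electronic energy, unless noted. The calculation gives the step a 42.9 kcal/mol barrier. The barrier rests on one initial conformer. The potential aims to copy ωB97M-V/def2-TZVPD.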